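In `C[Si](C)(C)[CH:4]=[N+:8]=[N-:1]` a trimethylsilyl group and one hydrogen sit on C4, the carbon end of the diazo unit, and the chain runs on through N8, with its formal positive charge, to N1, with its formal negative charge. In `CS[CH:3]=[CH2:5]` a methylthio group sits on C3 of the carbon-carbon double bond, and the other alkene carbon, C5, is a methylene end. The step as drawn is `C[Si](C)(C)[CH:4]=[N+:8]=[N-:1].CS[CH:3]=[CH2:5]>>CS[C@@H:3]1[C@@H:4]([Si](C)(C)C)[N:8]=[N:1][CH2:5]1`. As drawn, from left to right, this step is a 1,3-dipolar cycloaddition of a diazo compound to an alkene. The left side holds these two molecules; the right side holds a single molecule, `CS[C@@H:3]1[C@@H:4]([Si](C)(C)C)[N:8]=[N:1][CH2:5]1`. Two bonds are new there: C4-C3 joins the diazo carbon to the sulfur-bearing carbon of the alkene, and N1-C5 joins the terminal nitrogen to the methylene end. The atoms C3, C4, N8, N1 and C5 make up a ring of five atoms in the product. No link between two atoms is gone on the product side. C4-N8 drops to a single bond, and C3-C5 drops to a single bond. Neither N8 nor N1 carries a formal charge in the product. The trimethylsilyl group and the methylthio group stand on neighbouring ring atoms, C4 and C3, and each of these two carbons is drawn as a stereocentre with a defined configuration. Both reaction energies are taken between the separate, relaxed molecules of the two sides, the reactant side's energy being taken off the product side's; in this class two molecules become one; the level is B3LYP-D3(BJ)/def2-SVP in the gas phase, for geometries and harmonic frequencies too. The electronic reaction energy of this step, -27.5 kcal/mol, becomes -23.0 kcal/mol with zero-point energy: the correction amounts to +4.5 kcal/mol. The correction is a change in zero-point energy, the energy that every vibration keeps even at absolute zero: two molecules end as one, so free motion has turned into further vibrations, and the product side holds more zero-point energy. Over all 22,029 computed steps in which two molecules become one, whatever their class, none larger than 28 non-hydrogen atoms, the corrections centre on a median of +4.5 kcal/mol, with four in five between +3.4 kcal/mol and +5.6 kcal/mol; a step of an unknown class can go by this: add 4.5 kcal/mol to its electronic reaction energy, give or take 1.1 kcal/mol. That margin comes from the classes counted, most of them cycloadditions, and holds less often outside them. For the 719 steps counted in this class alone the correction has a median of +4.9 kcal/mol and spans +4.1 kcal/mol to +5.6 kcal/mol in four cases of five; this step's own correction lies inside that range. The finer rule puts the reaction energy with zero-point energy of a further step of the class at its electronic reaction energy plus 4.9 kcal/mol, margin 0.8 kcal/mol (how far that range reaches from its median); the two margins come from how far the corrections scatter; the error of the level itself is in neither. For this step the coarser estimate, -23.0 kcal/mol, meets the computed value to the tenth. With the class's median instead, -27.5 kcal/mol plus 4.9 kcal/mol makes -22.6 kcal/mol, 0.4 kcal/mol away from the computed -23.0 kcal/mol, inside the class's margin of 0.8 kcal/mol; here the coarser rule comes nearer.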